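Which bonds change in `C=[C:6]([N:5](C)[N:4]=O)[CH2:7]C>>C[CH2:7][N:4]=O.C=[C:6]=[N:5]C`, and what is to be allowed for on the barrier of a step of this kind between two kinds of calculation? C7-N4 has to be made, and C7-C6 and N5-N4 have to be broken. What is called its class here: steps of two public data sets, computed anew, whose bonds form, break and change in order between the same elements and in the same pattern as this one's.

The reactant is one neutral open-chain molecule, a nitrosamine. Its amine nitrogen N5 bears three single bonds: to a methyl group, to the nitroso nitrogen N4 and to the alkene carbon C6. N4 bears a double bond to oxygen and its single bond to N5, and nothing else. C6 is the inner carbon of a terminal alkene: it bears a double bond to an unsubstituted methylene end, a single bond to N5 and a single bond to C7. C7 is the methylene carbon of an ethyl group, with two hydrogens and a methyl group beside its bond to C6. No atom carries a formal charge as drawn.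

C7-C6 breaks and C7-N4 forms, so the ethyl group passes from carbon C6 to nitrogen N4. In the same step N5-N4 breaks, which parts the molecule in two, and N5-C6 rises to a double bond. At the saddle point the reacting atoms C7, C6, N5 and N4 form a ring of four atoms. The two products are nitrosoethane, whose N4 now bears the ethyl group, and a ketenimine, whose C6 bears two double bonds, one to the methylene end and one to N5.

On geometries from B3LYP-D3(BJ)/def2-SVP throughout: electronic energies in the gas phase, with barriers from the minimum at the reactant end of the path. 89.5 kcal/mol at M06-2X/def2-TZVP, 88.5 kcal/mol at ωB97M-V/def2-TZVP: this step's barrier moves by -1.0 kcal/mol between the two. Eight of ten of the 48 steps of its class computed alike show a move between -1.9 kcal/mol and 0.0 kcal/mol, with a median of -1.0 kcal/mol: this step lies inside that span. Add the class's median to a barrier at M06-2X/def2-TZVP: in eight of ten or more of these steps the sum lay within 1.0 kcal/mol of the barrier at ωB97M-V/def2-TZVP; on a next step of the class allow for as much. On this step itself 89.5 kcal/mol with the median added gives 88.5 kcal/mol, 0.0 kcal/mol from the 88.5 kcal/mol at ωB97M-V/def2-TZVP: within that allowance; without the median added the miss is 1.0 kcal/mol; this step is one of the 48 steps counted.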